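`C[C:1]1=[CH:8][CH:13]=[C:5](C(=O)C(F)(F)F)[CH2:4][CH2:10]1.N#C/[CH:7]=[CH:11]/C#N`

The bonds H4-C7 and H10-C11 have to be made and the bonds H4-C4 and C10-H10 have to be broken in `C[C:1]1=[CH:8][CH:13]=[C:5](C(=O)C(F)(F)F)[CH2:4][CH2:10]1.N#C/[CH:7]=[CH:11]/C#N>>C[c:1]1[cH:8][cH:13][c:5](C(=O)C(F)(F)F)[cH:4][cH:10]1.N#C[CH2:7][CH2:11]C#N`. As drawn, from left to right, this step is a transfer of two hydrogens from a dihydroarene to an alkene, drawn as one step.

What is the dihydroarene? It is `C[C:1]1=[CH:8][CH:13]=[C:5](C(=O)C(F)(F)F)[CH2:4][CH2:10]1`, a six-membered carbon ring that runs through C1, C8, C13, C5, C4 and C10. Double bonds stand between C1 and C8 and between C13 and C5, and C8-C13 is the single bond that links them. C1 carries a methyl group. C5 carries a trifluoroacetyl group, bonded to the ring through its carbonyl carbon.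

Where do the departing hydrogens sit? C4 and C10 are the two methylene carbons of the ring, bonded to each other. C4 is the ring neighbour of C5 and C10 is the ring neighbour of C1. H4 is one of the two hydrogens on C4, and H10 is one of the two on C10.

What is the alkene? It is `N#C/[CH:7]=[CH:11]/C#N`, in which C7 and C11 are joined by a double bond. Each of these carbons carries one hydrogen and one cyano group, and the two cyano groups stand trans as drawn.

Where does each hydrogen end up? H4 passes from C4 to C7, and H10 passes from C10 to C11.

What stands on the product side? The ring is now the benzene ring of the ketone `C[c:1]1[cH:8][cH:13][c:5](C(=O)C(F)(F)F)[cH:4][cH:10]1`, with C1 and C5 para to each other and one hydrogen on each of C4 and C10. C4-C10, C4-C5, C10-C1 and C8-C13 each gain double-bond character. The alkene has become the saturated dinitrile `N#C[CH2:7][CH2:11]C#N`: C7-C11 drops to a single bond, and C7 and C11 are methylene carbons.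

The energies are electronic, in the gas phase; the geometries come from B3LYP-D3(BJ)/def2-SVP and stay the same at both levels; each reaction energy is taken between the separate, relaxed molecules of the two sides.

This step's reaction energy is -34.6 kcal/mol at M06-2X/def2-TZVP and -34.5 kcal/mol at ωB97M-V/def2-TZVP, a shift of +0.1 kcal/mol.

In this class, with 50 steps counted, the shift has a median of +0.6 kcal/mol, eight of ten from +0.4 kcal/mol to +0.9 kcal/mol; this step, one of those counted, lies under that span.

With a further step of this class in hand, add 0.6 kcal/mol to the value at M06-2X/def2-TZVP, and the result estimates that step's reaction energy at ωB97M-V/def2-TZVP; 0.3 kcal/mol is the margin, that span's farthest reach from its median; such a margin covers the move from one level to the other and says nothing of the error left at the second.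

On this step: -34.6 kcal/mol plus 0.6 kcal/mol gives -34.0 kcal/mol, where ωB97M-V/def2-TZVP gives -34.5 kcal/mol; the two values lie 0.5 kcal/mol apart, outside the margin; if the 0.6 kcal/mol is left out, the gap comes to 0.1 kcal/mol, which is less: this step fares better without the rule.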